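As drawn, `CO[C:3](=[CH2:8])[N-:5][N+:6]#[C:4]c1ccc(C#N)cc1>>CO[C:3]1=[N:5][N:6]=[C:4](c2ccc(C#N)cc2)[CH2:8]1` places a methoxy group on C3 and a phenyl ring with a para cyano group on C4. The methylene carbon C8 is doubly bonded to C3, and C3 is also bonded to the negatively charged N5. N5 is joined to the positively charged N6, which is triply bonded to C4. C4 and C8 thus stand at the two ends of an open chain of five atoms, and the new bond drawn, C4-C8, closes a ring. The step drawn here, read from left to right, is a 1,5-electrocyclisation of an N-vinyl nitrile imine. In the same step C3-C8 drops to a single bond and N5-C3 rises to a double bond, while C4-N6, drawn triple on the left, is drawn double on the right.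

How high is the climb from the open chain to the saddle point of this closure? With the geometries held as they are, how much does that number depend on the method used for the energy? And where does the step end?

What follows is electronic energy at ωB97M-V/def2-TZVP on geometries from B3LYP-D3(BJ)/def2-SVP in the gas phase, with each barrier counted from the reactant at its lowest located minimum, wherever nothing else is named. The ring closure meets a barrier of 10.8 kcal/mol in electronic energy above the reactant at its lowest located minimum at ωB97M-V/def2-TZVP//B3LYP-D3(BJ)/def2-SVP in the gas phase. One saddle point can carry several correct barriers, and the calculation sets five of them side by side. With the saddle point and the minima on both sides kept as optimised at B3LYP-D3(BJ)/def2-SVP, the barrier in electronic energy above the reactant at its lowest located minimum in the gas phase comes to 13.7 kcal/mol at B3LYP-D3(BJ)/def2-SVP, 11.0 kcal/mol at B3LYP-D3(BJ)/6-31G(d), 11.9 kcal/mol at ωB97X-D/6-311+G(d,p), 13.6 kcal/mol at ωB97X-D/def2-SVP and 10.8 kcal/mol at ωB97M-V/def2-TZVP.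

Three of these values can also be read as shifts from the level of the geometries. Staying with the same functional, going from B3LYP-D3(BJ)/def2-SVP to B3LYP-D3(BJ)/6-31G(d)//B3LYP-D3(BJ)/def2-SVP, in electronic energy in the gas phase, lowers the barrier, counted from the reactant at its lowest located minimum, by 2.7 kcal/mol. A change of both functional and basis set brings a further shift: going from B3LYP-D3(BJ)/def2-SVP to ωB97X-D/6-311+G(d,p)//B3LYP-D3(BJ)/def2-SVP, in electronic energy in the gas phase, lowers the barrier, counted from the reactant at its lowest located minimum, by 1.8 kcal/mol. With the functional changed and the basis set kept, going from B3LYP-D3(BJ)/def2-SVP to ωB97X-D/def2-SVP//B3LYP-D3(BJ)/def2-SVP, in electronic energy in the gas phase, moves the barrier, counted from the reactant at its lowest located minimum, by 0.1 kcal/mol: the two values count as about the same. These comparisons describe how the number depends on the level, and they pass no judgement on any one of the levels.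

The path ends at `COC1=NN=C(c2ccc(C#N)cc2)C1`, whose ring holds five atoms. The step has a reaction energy that comes to -46.5 kcal/mol in electronic energy between the minima at the two ends of the path at B3LYP-D3(BJ)/def2-SVP in the gas phase. It also has a reaction energy that comes to -58.3 kcal/mol in electronic energy between the minima at the two ends of the path at ωB97M-V/def2-TZVP//B3LYP-D3(BJ)/def2-SVP in the gas phase.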